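Notes to self, drawing first: `COC(=O)C[N+:6](=[CH2:2])[O-:7].C/[CH:3]=[CH:4]/C=O>>COC(=O)C[N:6]1[CH2:2][C@H:4](C=O)[C@@H:3](C)[O:7]1`. The step drawn here, read from left to right, is a 1,3-dipolar cycloaddition of a nitrone to an alkene.

Now the groups at the reacting atoms. In the nitrone `[CH2:2]=[N+:6]([O-:7])CC(=O)OC`, C2 is a methylene end, doubly bonded to N6 and carrying two hydrogens. N6 has the formal positive charge and O7 the formal negative one, and N6 also bears a methylene group that carries the methyl ester. In the alkene `C/[CH:3]=[CH:4]/C=O`, C3 and C4 share the double bond, drawn trans: C3 bears a methyl group and one hydrogen, C4 a formyl group and one hydrogen.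

Two bonds form. C2-C4 joins the methylene end of the nitrone to the alkene carbon with the formyl group, and O7-C3 joins the nitrone oxygen to the alkene carbon with the methyl group. C2-N6 drops to a single bond, and so does C4-C3. The product `COC(=O)C[N:6]1[CH2:2][C@H:4](C=O)[C@@H:3](C)[O:7]1` has a new five-membered ring of N6, C2, C4, C3 and O7, the formal charges are gone, and C3 and C4 are stereocentres as drawn. The saddle point of this step is exo, with the carbonyl group on C4 s-trans.

B3LYP-D3(BJ)/def2-SVP for energies, geometries and harmonic frequencies alike, ideal gases at 298.15 K and 1 atm each; in this class two molecules meet at the saddle point, and barriers count from the separated molecules. The Gibbs free energy of activation is the electronic barrier plus the changes in zero-point energy and thermal enthalpy, plus the entropy term, which is minus the temperature times the change in entropy. This step has an electronic barrier of 3.6 kcal/mol; in free energy it stands at 19.9 kcal/mol: a correction of +16.3 kcal/mol. At the saddle point the two partners travel and tumble as one body; the free motion that is lost shows in the entropy term, +15.1 kcal/mol by itself. In the 318 steps counted for this class the median correction is +14.6 kcal/mol, four in five from +13.6 kcal/mol to +15.5 kcal/mol; this step's correction lies over that range. With 14.6 kcal/mol added, the electronic barrier met the barrier in free energy within 1.0 kcal/mol in at least four of five counted steps; the same serves for a further step of the class. Tried on this step: 3.6 kcal/mol and 14.6 kcal/mol add up to 18.2 kcal/mol; the calculation gives 19.9 kcal/mol: 1.7 kcal/mol off, outside the margin.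

How often such an estimate holds was counted on some computed cases of the class; for further cases it may hold less often.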